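Note to self, start with what sits on the reacting atoms, as drawn: `Fc1c(F)c(F)c([N:2]=[N+:4]=[N-:9])c(F)c1F.C[C:5](C)=[CH2:6]>>C[C:5]1(C)[N:2](c2c(F)c(F)c(F)c(F)c2F)[N:4]=[N:9][CH2:6]1`. The step drawn here, read from left to right, is a 1,3-dipolar cycloaddition of an azide to an alkene.

On the azide side, N2 is the nitrogen attached to the aromatic ring, a pentafluorophenyl group. That ring has six carbons: one is bonded to N2 and the other five each carry a fluorine, so both ring carbons next to the one bonded to N2 bear fluorine. N2 is bonded to N4, and N4 to N9, the terminal nitrogen, which gives a chain of three nitrogens. N4 carries the formal plus charge and N9 the formal minus charge. N9 has no other substituent.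

On the alkene side, C5 and C6 are the two carbons of the double bond. C5 carries two methyl groups and no hydrogen. C6 is a methylene end with two hydrogens. The whole alkene has four carbons.

Now the pairing, as labelled: N2 meets C5, the carbon with the two methyl groups, and N9 meets C6, the methylene end. The N2-C5 bond forms. The N9-C6 bond forms. That makes two new bonds, one at each end of the nitrogen chain. C5-C6 drops to a single bond, and N2-N4 drops to a single bond. The bond between N4 and N9 is drawn double in the azide and double in the product.

New in the product is a five-membered ring of C5, N2, N4, N9 and C6, with three nitrogens in a row and two carbons. N2 now bears the pentafluorophenyl group, C5 bears its two methyl groups as a saturated ring carbon, and no formal charge remains.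

Geometries from B3LYP-D3(BJ)/def2-SVP; on them electronic energies in the gas phase, barriers from the separated molecules. At B3LYP-D3(BJ)/def2-SVP this step's barrier is 10.6 kcal/mol, at B3LYP-D3(BJ)/def2-TZVP 15.0 kcal/mol: a move by +4.4 kcal/mol. The 443 steps of its class computed alike show +4.2 kcal/mol in the median for that change, eight of ten between +3.4 kcal/mol and +5.3 kcal/mol: this step lies inside that span. A next step of this class computed alike: its barrier at B3LYP-D3(BJ)/def2-SVP plus the class's median, give or take 1.1 kcal/mol, is what to expect at B3LYP-D3(BJ)/def2-TZVP: it held in eight of ten or more of these steps. Held against this step: the sum, 14.8 kcal/mol, lies 0.2 kcal/mol from the barrier at B3LYP-D3(BJ)/def2-TZVP, 15.0 kcal/mol: inside the allowance.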